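From `[N-:3]=[N+:1]=[O:9].COC[C:7](C(=O)OC)=[CH2:6]>>COC[C@@:7]1(C(=O)OC)[O:9][N:1]=[N:3][CH2:6]1`, the bonds to make are O9-C7 and N3-C6. As drawn, from left to right, this step is a 1,3-dipolar cycloaddition of nitrous oxide to an alkene.

The first molecule, `[N-:3]=[N+:1]=[O:9]`, is a chain of three atoms: N3 at one end, N1 in the middle, O9 at the other end. N3 carries the formal negative charge, N1 the formal positive charge, and O9 has none. N1 has a double bond to each of its two neighbours and nothing else attached. The second molecule, `[CH2:6]=[C:7](COC)C(=O)OC`, has one carbon-carbon double bond, C7-C6. C6 is the methylene end, with two hydrogens and no substituent. C7 is the substituted end and carries two groups, a methoxymethyl group and a methyl ester group. The ester carbon is attached directly to C7, and the methoxymethyl group is attached through its methylene carbon. As drawn, no bond inside either group changes.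

The pairing as drawn: O9, the oxygen end of the chain, bonds to C7, the carbon with both groups, and N3, the nitrogen end, bonds to C6. O9-N1 drops to a single bond. C7-C6 drops to a single bond. N3-N1 is drawn as a double bond on both sides of the arrow. No drawn bond breaks outright, and every atom of both molecules ends up in the one product.

New in `COC[C@:7]1(C(=O)OC)[CH2:6][N:3]=[N:1][O:9]1` is a five-membered ring holding O9, N1, N3, C6 and C7. C7 is now a stereocentre, bearing O9, C6 and both groups, and the formal charges on N3 and N1 are gone.

At the saddle point of this step the reacting atoms form a ring of five atoms, and the ester carbonyl group is s-cis to the reacting double bond beside it.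

In this class two molecules meet at the saddle point; level, geometries and harmonic frequencies: B3LYP-D3(BJ)/def2-SVP, gas phase; both barriers count from the separated molecules. Vibrations keep half a quantum each even at absolute zero: the zero-point energy; its change on the way to the saddle point goes into the barrier. In electronic energy 22.4 kcal/mol, with zero-point energy 23.3 kcal/mol: this reaction's correction comes to +0.9 kcal/mol. 76 reactions counted for the class: a median correction of +0.8 kcal/mol, four in five between +0.5 kcal/mol and +1.1 kcal/mol. For a further reaction of the class: its electronic barrier plus 0.8 kcal/mol, margin 0.3 kcal/mol: enough in at least four of five counted reactions. For this reaction the sum is 23.2 kcal/mol, the computed barrier 23.3 kcal/mol: a gap of 0.1 kcal/mol, inside the margin.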